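`[CH:2]#[N+:3][CH2-:1].N#C[C:6]1=[CH:5]C(=O)C=CC1=O>>N#C[C@@:6]12C(=O)C=CC(=O)[C@@H:5]1[CH2:1][N:3]=[CH:2]2`

`[CH:2]#[N+:3][CH2-:1].COC(=O)[C:6]1=[CH:5]C(=O)C=CC1=O>>COC(=O)[C@@:6]12C(=O)C=CC(=O)[C@@H:5]1[CH2:1][N:3]=[CH:2]2`

Taken from left to right as drawn, each of the two reactions is a 1,3-dipolar cycloaddition of a nitrile ylide to an alkene.

The single change between the two reactions is the group on C6: a cyano group in the cyano member, a methoxycarbonyl group in the methoxycarbonyl member. The left-hand side of each holds two molecules. One, identical in both members, is the nitrile ylide, a chain of three atoms: C2, a terminal carbon bearing one hydrogen, is triple-bonded to N3, which carries a formal positive charge, and N3 is bonded to C1, a methylene carbon with a formal negative charge. The other is a six-membered carbon ring with two carbonyl groups opposite each other; C6 and C5 are joined by a ring double bond, C5 carries a hydrogen and C6 the varied group. The right-hand side of each holds one molecule with no formal charges. Two bonds form, C2-C6 and C1-C5, and none breaks; C6-C5 drops to a single bond, and the triple bond of the ylide stands as a carbon-nitrogen double bond. C6, C5, C1, N3 and C2 now make up a five-membered ring, fused to the six-membered ring along C6-C5. The varied group stands on C6 on both sides, bound through its own carbon atom: on an atom whose bonds change, and next to C5, another such atom. On the right-hand side, it shares C6 with the new bond to C2.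

Two reaction energies within 1.0 kcal/mol of each other are too close to call; otherwise the more negative one is named as the lower; the level B3LYP-D3(BJ)/def2-SVP and electronic energy are common to the four reaction energies; in the solvent model no structure is relaxed again: reactants and products stand as optimised in the gas phase; right-hand side less left-hand side, taken between the separate, relaxed molecules of the two sides: that is either member's reaction energy.

The cyano member has a reaction energy of -61.7 kcal/mol in the gas phase, the methoxycarbonyl member one of -67.3 kcal/mol; the difference comes to 5.6 kcal/mol, and the lower value belongs to the methoxycarbonyl member.

In a conductor-like polarizable continuum model of toluene the cyano member shows a reaction energy of -61.7 kcal/mol, the methoxycarbonyl member one of -66.8 kcal/mol; the two differ by 5.1 kcal/mol, with the methoxycarbonyl member the lower.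

Run the methoxycarbonyl member's reaction forwards and the cyano member's backwards, on paper: the energy of that exchange is the methoxycarbonyl member's reaction energy less the cyano member's.

The cyano member's reaction energy shifts by 0.0 kcal/mol between the gas phase and the conductor-like model of toluene; the methoxycarbonyl member's shifts by +0.5 kcal/mol: the difference goes from -5.6 kcal/mol to -5.1 kcal/mol, a change of 0.5 kcal/mol.

In this class, where 328 pairs of 315 reactions are counted, by size, reaction energies shift by 0.3 kcal/mol in the median and differences change by 0.2 kcal/mol; eight in ten differences change by no more than 0.3 kcal/mol; a lower member can be named in the gas phase in 225 pairs: in the conductor-like model of toluene the same member is lower in 220, the other in none, and the call is too close in 5; this pair was itself counted for the class.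

In the case of one more pair from this class, estimate the difference in the conductor-like model of toluene by the one in the gas phase; eight times out of ten the two lie within 0.3 kcal/mol; the ranking is kept in 220 of 225 ranked pairs; single reaction energies are shifted more, but less than twice as much: 0.3 kcal/mol against 0.2 kcal/mol in the median; agreement between the two settings is counted; the accuracy of the continuum model is a separate matter.

This pair's own difference changes by 0.5 kcal/mol between the two settings, outside the rule's 0.3 kcal/mol; and the methoxycarbonyl member keeps the lower reaction energy from the gas phase to the conductor-like model of toluene.

How often such an estimate holds was counted on some computed cases of the class; for further cases it may hold less often.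

With the geometries unchanged, a better level, ωB97M-V/def2-TZVP, gives gas-phase reaction energies of -70.2 kcal/mol for the cyano member and -74.5 kcal/mol for the methoxycarbonyl member.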